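Start with the drawn ether `CC(=O)O/[CH:5]=[CH:4]/[O:2][CH2:1]/[CH:6]=[CH:7]\C` and see what sits where. C5 carries the oxygen of the acetate group and is double-bonded to C4, with that acetate oxygen and O2 trans across the double bond. C7 carries the methyl group and is double-bonded to C6, with the methyl group and C1 cis across that double bond. O2 links C4 to the methylene carbon C1, and C1 is joined to C6. So a chain of six atoms runs C5, C4, O2, C1, C6, C7, and each of its two ends carries one substituent.

The bond work is the same on both paths, and it can be read straight off the drawing: `CC(=O)O/[CH:5]=[CH:4]/[O:2][CH2:1]/[CH:6]=[CH:7]\C>>CC(=O)O[C@H:5]([C@@H:7](C)[CH:6]=[CH2:1])[CH:4]=[O:2]`. C5-C7 forms and O2-C1 breaks. C4-O2 rises to a double bond, which gives the aldehyde, and C1-C6 rises to a double bond, which gives the terminal alkene. C5-C4 and C6-C7 each drop to a single bond. The fork lies in the shape that the ring of six reacting atoms takes at the transition state: boat on one path, chair on the other. The boat path leads to `[CH2:1]=[CH:6][C@H:7](C)[C@H:5]([CH:4]=[O:2])OC(C)=O` and the chair path to `[CH2:1]=[CH:6][C@@H:7](C)[C@H:5]([CH:4]=[O:2])OC(C)=O`, and these two products differ in their configuration at C7.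

From the structures alone, the forecaster expected that the chair path would have the lower barrier. The forecaster reasoned that the two half-formed bonds would lie staggered in the chair. It reasoned that the boat would force its partial double bonds to eclipse. The forecaster argued that the cis methyl group on C7 would narrow the gap. It thought that the ring oxygen O2 would narrow the gap as well. The forecaster concluded that the gap would shrink and would stay the same way round, and it guessed a figure for it.

Barriers are counted from the reactant at its lowest located minimum; unless something else is named they are given in electronic energy, in the gas phase, at ωB97M-V/def2-TZVP//B3LYP-D3(BJ)/def2-SVP. On the order of the two paths, the blind forecast that the chair path would have the lower barrier holds: the barrier in electronic energy above the reactant at its lowest located minimum at ωB97M-V/def2-TZVP//B3LYP-D3(BJ)/def2-SVP in the gas phase on the boat path, 34.3 kcal/mol, is higher than that on the chair path, 28.8 kcal/mol. The blind forecast of 2.5 kcal/mol for the gap by which the chair path would lie below the other, both barriers taken in electronic energy above the reactant at its lowest located minimum at ωB97M-V/def2-TZVP//B3LYP-D3(BJ)/def2-SVP in the gas phase, came out 3.0 kcal/mol too small.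

Now for the saddle points themselves. Bond orders are Wiberg bond orders in the IAO basis and charges are IAO charges, at B3LYP-D3(BJ)/def2-SVP. As for where each saddle point sits along its path, the transition state is central in both paths.

Take the boat path and look at the two bonds that matter most to a chemist drawing the arrows. The optimised structure has lengths of 2.53 Å for C5-C7 and 2.07 Å for O2-C1 at the boat transition state. Comparing the progress of those two bonds, O2-C1 is further along than C5-C7 at the boat transition state.

Then the chair path, with the same two bonds under the same lens. Here the calculation arrives at lengths of 2.41 Å for C5-C7 and 1.97 Å for O2-C1 at the chair transition state. Once again the two bonds can be set against each other: at the chair transition state, O2-C1 is further along than C5-C7.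

With both saddle points in view, the two heights can be placed on the common zero. Between the two paths, the barrier in electronic energy above the reactant at its lowest located minimum at ωB97M-V/def2-TZVP//B3LYP-D3(BJ)/def2-SVP in the gas phase of the chair path lies 5.5 kcal/mol below that of the boat path. The chair path is favoured over the boat path, of the paths computed.

What, then, sets the two saddle points apart? Charge can be dealt with quickly: the two paths are about the same in the charge on C5, the charge on O2, the charge on C1 and the charge on C7, all at the transition state. The distances are the place to look next. For the forming bond, C5-C7 at the boat transition state, 2.53 Å, is longer than that bond at the chair transition state, 2.41 Å. For the breaking bond, O2-C1 at the chair transition state, 1.97 Å, is shorter than that bond at the boat transition state, 2.07 Å.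

What of the two products, which differ at C7? The reaction energy in electronic energy between the separate, relaxed molecules of the two sides at ωB97M-V/def2-TZVP//B3LYP-D3(BJ)/def2-SVP in the gas phase on the boat path, -20.7 kcal/mol, and that on the chair path, -20.1 kcal/mol, are about the same. The barriers can also be read at the level of the geometries, and there the barrier in electronic energy above the reactant at its lowest located minimum at B3LYP-D3(BJ)/def2-SVP in the gas phase on the boat path, 27.1 kcal/mol, is higher than that on the chair path, 22.9 kcal/mol.

Does the C5-C7 distance at the transition state go along with the barrier in this pair?

In this pair the lower barrier in electronic energy above the reactant at its lowest located minimum at ωB97M-V/def2-TZVP//B3LYP-D3(BJ)/def2-SVP in the gas phase goes with the shorter C5-C7 distance at the transition state.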